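`C[Si-:5](C)[S@@H+:6]CC1CCC1`

The bonds to make and break here are Si5-H6 and S6-H6, and you read them from `C[Si-:5](C)[S@@H+:6]CC1CCC1>>C[SiH:5](C)[S:6]CC1CCC1`. The step drawn here, read from left to right, is a shift of a hydrogen from sulfur to silicon in the Lewis adduct of a silylene with a single thiol molecule, the second half of the insertion into the S-H bond, computed in the gas phase. What do you have in the reactant? Si5 carries two methyl groups and a formal negative charge, and it is bonded to S6. S6 carries a formal positive charge, and three atoms are attached to it: Si5, H6 and the methylene carbon of a cyclobutylmethyl group. That methylene carbon is joined to a saturated ring of four carbons. Where does H6 go? It ends up on Si5: S6-H6 breaks and Si5-H6 forms. What is new in the product? Si5 now bears the former H6 beside its two methyl groups and S6, with no formal charge, and S6 is a neutral sulfur bearing Si5 and the methylene carbon. The class here is one where one molecule passes through the saddle point; the barriers stand above the reactant at its lowest located minimum, and B3LYP-D3(BJ)/def2-SVP supplied energies, geometries and harmonic frequencies, for an ideal gas at 298.15 K and 1 atm. The Gibbs free energy of activation is the electronic barrier plus the changes in zero-point energy and thermal enthalpy, plus the entropy term, which is minus the temperature times the change in entropy. This step shows 11.0 kcal/mol as electronic barrier and 7.9 kcal/mol in free energy, hence a correction of -3.1 kcal/mol. Taken alone the entropy term amounts to -0.8 kcal/mol; with one molecule, translation is kept and rotation nearly so, and what changes is vibration. Among 141 steps of this class the correction runs from -2.8 kcal/mol to -1.7 kcal/mol in four cases of five, with -2.2 kcal/mol as its median; the step told here lies under that range. An estimate for a further step of the class: its electronic barrier with 2.2 kcal/mol taken off, give or take 0.6 kcal/mol; at least four counted steps in five bear that out. On this step the rule predicts 8.8 kcal/mol, the calculation finds 7.9 kcal/mol, 0.9 kcal/mol away, outside the margin.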